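`CC(C)/[CH:5]=[S+:8]/[O-:1].C[C:3](C)=[CH:6]C=O`

How high is the barrier when `CC(C)/[CH:5]=[S+:8]/[O-:1]` adds across the carbon-carbon double bond of an alkene with a varied group on C6, and which other quantity moves with that barrier?

In every member, C5 carries one hydrogen and an isopropyl group and is doubly bonded to S8, which bears O1. On the alkene, C3 carries two methyl groups, while C6 carries one hydrogen and the group that varies. The formyl member is drawn as `CC(C)/[CH:5]=[S+:8]/[O-:1].C[C:3](C)=[CH:6]C=O>>CC(C)[C@@H:5]1[S:8][O:1][C:3](C)(C)[C@H:6]1C=O`. The new bonds are C5-C6 and O1-C3, and the reacting atoms form a ring of five atoms at the transition state. C5-S8 drops to a single bond, and so does C6-C3. In the product the varied group stands on a ring carbon between C5 and C3.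

The members differ at the atom bonded to C6. The formyl member uses `C[C:3](C)=[CH:6]C=O`, where a carbon-oxygen double bond stands next to the alkene. The difluoromethyl and trifluoromethyl members form a pair: they use `C[C:3](C)=[CH:6]C(F)F` and `C[C:3](C)=[CH:6]C(F)(F)F`, where the carbon on C6 bears two or three fluorine atoms. The cyanomethyl member uses `C[C:3](C)=[CH:6]CC#N`, where a methylene group separates C6 from the cyano group.

From these structures the forecaster reasoned that the barrier should fall as the alkene became poorer in electrons. The forecaster expected that the formyl group would pull the most electron density from C6 and give the lowest barrier. The trifluoromethyl group should come second through its strong inductive pull on C6. The difluoromethyl group should sit next above it as a weaker version of that pull. The forecaster judged that the methylene spacer would insulate the cyano group and leave the cyanomethyl member with the highest barrier.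

Energies are given in electronic energy at ωB97M-V/def2-TZVP//B3LYP-D3(BJ)/def2-SVP in the gas phase, unless something else is named, and a barrier is counted from the separated molecules. The blind forecast that the barriers would rise in the order the formyl member, the trifluoromethyl member, the difluoromethyl member and the cyanomethyl member holds as far as the calculation tells them apart: in rising order of the barrier in electronic energy above the separated molecules at ωB97M-V/def2-TZVP//B3LYP-D3(BJ)/def2-SVP in the gas phase: the formyl member, 13.8 kcal/mol; the difluoromethyl member, 16.1 kcal/mol, and the trifluoromethyl member, 16.1 kcal/mol, and the cyanomethyl member, 16.5 kcal/mol, about the same. The four barriers span a range of 2.7 kcal/mol between the lowest and the highest value of the barrier in electronic energy above the separated molecules at ωB97M-V/def2-TZVP//B3LYP-D3(BJ)/def2-SVP in the gas phase in the series. The energies from the geometry method span a range of 2.3 kcal/mol between the lowest and the highest value of the barrier in electronic energy above the separated molecules at B3LYP-D3(BJ)/def2-SVP in the gas phase in the series.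

The first quantity to set beside the barriers is the reaction energy. In rising order of the reaction energy in electronic energy between the separate, relaxed molecules of the two sides at ωB97M-V/def2-TZVP//B3LYP-D3(BJ)/def2-SVP in the gas phase: the difluoromethyl member, -39.5 kcal/mol, and the trifluoromethyl member, -38.9 kcal/mol, and the cyanomethyl member, -38.8 kcal/mol, about the same; the formyl member, -35.7 kcal/mol.

The second is the geometry of the saddle point, beginning with the bond to C3. In rising order of the length of O1-C3 at the transition state: the formyl member, 2.06 Å; the trifluoromethyl member, 2.17 Å; the difluoromethyl member, 2.24 Å; the cyanomethyl member, 2.30 Å. For the bond to C6, the saddle point shows a C5-C6 distance of 2.30 Å at the transition state of the formyl member and a C5-C6 distance of 2.22 Å at the transition state of the cyanomethyl member. Next come a C5-C6 distance of 2.25 Å at the transition state of the difluoromethyl member and a C5-C6 distance of 2.28 Å at the transition state of the trifluoromethyl member.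

The third is the progress of the two new bonds. By bond order is meant the Wiberg bond order in the IAO basis, at B3LYP-D3(BJ)/def2-SVP. C5-C6 has covered 33% of the way to its product bond order at the transition state of the formyl member, and O1-C3 has covered 37% of the way to its product bond order. O1-C3 and C5-C6 are about equally far along at the transition state of the formyl member. Turning to the cyanomethyl member, C5-C6 has covered 38% of the way to its product bond order at the transition state of the cyanomethyl member, and O1-C3 has covered 26% of the way to its product bond order. In the difluoromethyl member, C5-C6 has covered 37% of the way to its product bond order at the transition state of the difluoromethyl member, and O1-C3 has covered 28% of the way to its product bond order. The trifluoromethyl member comes with two values of its own: C5-C6 has covered 36% of the way to its product bond order at the transition state of the trifluoromethyl member, and O1-C3 has covered 32% of the way to its product bond order. C5-C6 and O1-C3 are about equally far along at the transition state of the trifluoromethyl member. The transition state is early in all four members.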